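In the reactant `N#C[C@H](N)C1CC1`, labelled `N[C@@H:3]([C:2]#[N:4])[CH:8]1C[CH2:9]1`, the carbon C3 carries three groups: an amino group, the cyano group made of C2 and N4, and a cyclopropyl ring attached through C8. The ring carbon C9 stands next to C8 and bears the hydrogen H9. The products are `[CH:8]1=[CH:9]C1` and `[NH:4]=[C:2]=[CH:3]N`. Reading the two sides against each other, N4-H9 forms, C9-H9 breaks and C3-C8 breaks. Within the ring, C8-C9 rises to a double bond. In the other fragment, C3-C2 rises to a double bond and C2-N4 drops from a triple to a double bond. The six atoms H9, C9, C8, C3, C2 and N4 make up the ring of the transition state.

From the structures alone, the forecaster pictured a cyclic shift of H9 to the nitrogen with loss of the exocyclic bond. It reasoned that no intermediate could exist, so that the path should pass through a single saddle. The forecaster argued that the amino lone pair would delocalize into the developing cumulene, so that the C3 end should let go most readily. It therefore expected the cleavage of C3-C8 to run ahead of the departure of H9 from C9. The forecaster judged the products costly, since the ring hydrogen was thought to be strongly held and the three-membered alkene was expected to be poorly stabilized. The nitrile nitrogen was expected to be a reluctant acceptor of hydrogen. On that reasoning the transition state should resemble the products, and the barrier was expected to exceed that of an ordinary fragmentation of this type, with the amino group expected to offset part of the penalty.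

Two conventions are needed for what follows: barriers are counted from the minimum at the reactant end of the path; unless something else is named they are given in electronic energy, in the gas phase, at B3LYP-D3(BJ)/def2-SVP, and bond orders are Wiberg bond orders in the IAO basis.

The place to look at the start of the path is the exocyclic bond and the distance from H9 to the nitrogen: at 2% of the stretch of the path in which the bonds change the electronic energy at B3LYP-D3(BJ)/def2-SVP in the gas phase is 20.5 kcal/mol above the minimum at the reactant end of the path, with N4-H9 at 2.04 Å (bond order 0.03), C9-H9 at 1.09 Å (0.92), C3-C8 at 1.72 Å (0.88).

The next matter is where H9 stands once the top of the profile has been passed, and what remains of the two bonds that are to be lost. The calculation gives that at 76% of that stretch the energy is 80.4 kcal/mol, with N4-H9 at 1.11 Å (bond order 0.70), C9-H9 at 1.71 Å (0.17), C3-C8 at 2.46 Å (0.18).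

Where does the transition state lie on this stretch? According to the calculation, the transition state comes at 72% of the stretch of the path in which the bonds change. On its position, the blind forecast that the transition state would be late holds: judged by how far the bond changes have come, the transition state is late. On the form of the profile, the forecast that the path would run in one stage holds: the path runs in one stage.

Do the two breaking bonds change one after the other? The calculation finds that C3-C8 and C9-H9 are about equally far along at the transition state. On the sequence, the blind forecast that C3-C8 would change before C9-H9 along the path stays open: the calculation does not settle it.

How high is the top? For the path itself the calculation gives a barrier of 80.6 kcal/mol in electronic energy above the minimum at the reactant end of the path at B3LYP-D3(BJ)/def2-SVP in the gas phase. A single-point evaluation on the same geometries gives a barrier of 89.6 kcal/mol in electronic energy above the minimum at the reactant end of the path at ωB97M-V/def2-TZVP//B3LYP-D3(BJ)/def2-SVP in the gas phase. As for the height, the blind forecast of 62.0 kcal/mol for the barrier in electronic energy above the minimum at the reactant end of the path at B3LYP-D3(BJ)/def2-SVP in the gas phase came out 18.6 kcal/mol too low.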